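A: Look at `C(O[C@](c1c(NC(c2ccc(cc2)SC(F)(F)F)=O)scc1)([NH+:2]1CCCC1)[O-:3])C(F)(F)F.[O:5]=[c:7]1cccc[nH:8]1>>C(F)(F)(CO[C@](c1c(NC(c2ccc(cc2)SC(F)(F)F)=O)scc1)([N:2]1CCCC1)[OH:3])F.[OH:5][c:7]1[n:8]cccc1`. The forecaster's first thought was that the pyridone would serve as a shuttle at both of its ends.

B: What is the step, as drawn?

A: As drawn, the step is a proton relay via 2-pyridone that turns a zwitterionic tetrahedral adduct into the neutral form.

B: Which bonds change?

A: O3-H8 and H2-O5 form, while N2-H2 and N8-H8 break. In the product O5-C7 becomes a single bond. In the substrate N2 carries the positive charge and O3 the negative one.

B: How did the forecaster reason toward a barrier?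

A: The forecaster reasoned that separated charges should be very costly here. It reasoned that removing them should be strongly downhill, so the step should come down to a short proton hop. It expected the free energy correction to shrink the barrier further.

B: And the two lengths at the saddle point?

A: The forecaster expected the transfer to O3 to run ahead because the strongest base would meet the pyridone proton there. The forecaster pictured O3-H8 as almost formed at the saddle point. It expected the remaining cost to lie in moving H2. N2-H2 should be stretched moderately, with H2 closer to N2 than to O5.

B: Then to the calculation.

A: The neural network potential OrbMol v2 supplied the coordinates and energies. For what follows, barriers start from the minimum on the reactant side, in gas-phase free energy (298 K, 1 atm, low modes after Grimme), unless noted; at the start of the path the molecules form one complex. One starting conformer lies behind the barrier.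

B: What is the barrier?

A: This step has a 2.7 kcal/mol barrier. The blind guess of 3.0 kcal/mol for the barrier came out 0.3 kcal/mol too high.

B: And the energy of the whole step?

A: Computed, this step shows a 0.7 kcal/mol reaction energy between the path's two minima, where the products remain together as one complex. At this level and between these minima, the step is less favourable than the strongly downhill one that the forecaster expected.

B: Take H8 next. Where does O3-H8 stand?

A: The calculation places O3-H8 at 0.99 Å at the path's end and O3-H8 at 1.15 Å in the transition state. The forecast of 1.08 Å for O3-H8 ended up 0.07 Å too short.

B: And the bond that H8 leaves?

A: The optimised structures show an N8-H8 length of 1.04 Å in the path's first minimum and N8-H8 at 1.34 Å at the saddle. For the next values, bond orders are Wiberg's, computed with GFN2-xTB. The saddle point carries an O3-H8 bond order of 0.49 at the saddle and an N8-H8 bond order of 0.38.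

B: What of H2 and the pyridone oxygen?

A: The geometries give an H2-O5 distance of 1.53 Å in the transition structure and H2-O5 at 1.00 Å at the path's product end. The saddle point also shows an H2-O5 bond order of 0.17 at the saddle point and an O5-C7 bond order of 1.39.

B: That leaves N2-H2.

A: The saddle point holds an N2-H2 bond order of 0.72. The reactant has N2-H2 measuring 1.04 Å in the path's first minimum, and the saddle point has an N2-H2 separation of 1.09 Å at the saddle point. The guess of 1.25 Å for N2-H2 turned out 0.16 Å too long. The potential was trained to match ωB97M-V in def2-TZVPD. A shift fitted to DFT on steps of this kind lowered the energy of the saddle point by three tenths of a kcal/mol.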